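`N#Cc1cc[c:9]([C:8](=O)[N:1]=[N+:4]=[N-:5])cc1>>N#Cc1cc[c:9]([N:1]=[C:8]=O)cc1.[N:4]#[N:5]`

`O=[C:8]([N:1]=[N+:4]=[N-:5])[c:9]1ccccc1F>>[N:5]#[N:4].O=[C:8]=[N:1][c:9]1ccccc1F`

Read from left to right, both reactions drawn here are of one class: each is a Curtius rearrangement.

One thing separates the two starting materials: the aryl ring on C8. Each molecule is an acyl azide, in which the carbonyl carbon C8 holds its oxygen, the ring through C9, and a chain of three nitrogens attached through N1, running on to N4 and N5. In both reactions the ring carbon C9 changes partners: C9-C8 breaks and C9-N1 forms, so the aryl group passes from carbon to the neighbouring nitrogen. N1-N4 breaks as well, which sets N4 and N5 free as dinitrogen, and N4-N5 rises to a triple bond. C8-N1 rises to a double bond. C9 is therefore a reacting atom that gains one bond and loses another. In the 4-cyanophenyl member the ring has a cyano group on the carbon opposite C9, three ring bonds away from it. In the 2-fluorophenyl member the ring has a fluorine on a carbon directly bonded to C9, next to that reacting atom. Each reaction gives dinitrogen and an aryl isocyanate, in which N1 carries the ring and C8 is bonded to N1 and its oxygen.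

A barrier means, for both members, the height above the reactant at its lowest located minimum; two barriers that lie 1.0 kcal/mol or less apart count as too close to call; each structure is the one optimised in the gas phase, with the solvent model added by a single-point calculation; the numbers compared are electronic energies at B3LYP-D3(BJ)/def2-SVP.

The 4-cyanophenyl member comes to a barrier of 41.0 kcal/mol in the gas phase, the 2-fluorophenyl member to one of 37.8 kcal/mol, a gap of 3.2 kcal/mol with the 2-fluorophenyl member as the lower.

In a conductor-like polarizable continuum model of acetonitrile the calculation gives 38.9 kcal/mol for the 4-cyanophenyl member and 35.9 kcal/mol for the 2-fluorophenyl member; the 2-fluorophenyl member's is the lower by 3.0 kcal/mol.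

Set against the gas phase, the conductor-like model of acetonitrile moves the 4-cyanophenyl member's barrier by -2.1 kcal/mol and the 2-fluorophenyl member's by -1.9 kcal/mol; with its sign, as the 2-fluorophenyl member's barrier less the 4-cyanophenyl member's, the gap reads -3.2 kcal/mol and then -3.0 kcal/mol: a move of 0.2 kcal/mol.

With 238 pairs of 183 reactions of this class counted, 1.4 kcal/mol is the median size of a barrier's move and 0.3 kcal/mol that of a gap's; eight of ten gaps move by 0.7 kcal/mol or less; where the gap is called in the gas phase, in 100 pairs, the order holds in the conductor-like model of acetonitrile in 85, turns in none and is too close to call in 15; this pair is one of those counted.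

Turning to a further pair of the class, the estimate of the gap in the conductor-like model of acetonitrile is the gap in the gas phase, to within 0.7 kcal/mol in eight cases of ten; a single barrier is another matter: its median move, 1.4 kcal/mol, is at least twice the gap's, 0.3 kcal/mol; what is counted is what the change of medium does to a pair's gap, not the error of the continuum model.

This pair's own move of the gap, 0.2 kcal/mol, lies within the 0.7 kcal/mol that covers eight cases of ten; the 2-fluorophenyl member has the lower barrier in the gas phase and in the conductor-like model of acetonitrile alike: the order holds.

How often such an estimate holds was counted on some computed cases of the class; for further cases it may hold less often.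

With the geometries unchanged, a better level, ωB97M-V/def2-TZVP, gives gas-phase barriers of 31.9 kcal/mol for the 4-cyanophenyl member and 28.8 kcal/mol for the 2-fluorophenyl member.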